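`CC[N+:2](=[CH2:9])[O-:8].NC(=O)[CH:5]=[CH2:4]>>CC[N:2]1[CH2:9][CH2:4][C@@H:5](C(N)=O)[O:8]1`

`c1ccc([N+:2](=[CH2:9])[O-:8])cc1.NC(=O)[CH:5]=[CH2:4]>>NC(=O)[C@H:5]1[O:8][N:2](c2ccccc2)[CH2:9][CH2:4]1`

As drawn, from left to right, either reaction is a 1,3-dipolar cycloaddition of a nitrone to an alkene.

The alkene partner stays the same in both reactions: acrylamide, with its methylene end C4 double-bonded to C5, and C5 carrying the carbamoyl group. The reacting part of the nitrone stays the same as well: a methylene carbon, C9, double-bonded to a positively charged N2, and on N2 a negatively charged oxygen, O8. The ethyl member and the phenyl member make and change the same bonds. Two bonds form: C9-C4 joins the methylene end of the nitrone to the methylene end of the alkene, and O8-C5 joins the nitrone oxygen to the carbon that holds the carbamoyl group. No bond breaks outright; C9-N2 drops to a single bond, and C4-C5 drops to a single bond. The one group that is changed sits on N2: an ethyl group in the ethyl member, a phenyl ring in the phenyl member. N2 takes no new bond itself, and it stands next to C9 and O8, which each take one. Each product is an isoxazolidine, a five-membered ring of O8, N2, C9, C4 and C5, with the carbamoyl group on C5 and the ethyl or phenyl group on N2.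

Either member's barrier starts from the separated molecules; which barrier is the lower is said only for gaps over 1.0 kcal/mol; the kind of energy and the medium stay the same throughout: electronic energy, in the gas phase; the energies at both levels rest on the geometries optimised at B3LYP-D3(BJ)/def2-SVP. The members are compared by their endo transition states, and the exo ones are left out.

The ethyl member comes to a barrier of 7.4 kcal/mol at M06-2X/def2-TZVP, the phenyl member to one of 6.0 kcal/mol; between the two lies a gap of 1.4 kcal/mol, the phenyl member being the lower.

The ethyl member's barrier stands at 6.8 kcal/mol and the phenyl member's at 5.5 kcal/mol at ωB97M-V/def2-TZVP, a gap of 1.3 kcal/mol with the phenyl member as the lower.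

With the change of level the ethyl member's barrier moves by -0.6 kcal/mol and the phenyl member's by -0.5 kcal/mol; the phenyl member's barrier less the ethyl member's makes a gap of -1.4 kcal/mol before the change and of -1.3 kcal/mol after, a move of 0.1 kcal/mol.

Among 268 counted pairs that 330 reactions of the class form, the same change of level moves a barrier by 0.7 kcal/mol in the median and a pair's gap by 0.2 kcal/mol, sizes without sign; eight of ten gaps move by 0.5 kcal/mol or less; of the 170 pairs whose gap is called at M06-2X/def2-TZVP, the order at ωB97M-V/def2-TZVP is the same in 159, the reverse in none and too close to call in 11; this pair is one of those counted.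

Turning to a further pair of the class, carry the gap over from M06-2X/def2-TZVP to ωB97M-V/def2-TZVP unchanged and allow 0.5 kcal/mol, which covers eight cases of ten; a barrier by itself moves by 0.7 kcal/mol in the median, at least twice as far as a gap (0.2 kcal/mol); the 0.5 kcal/mol comes from the spread of the gaps' moves and says nothing of the error of either level.

The gap of this pair moves by 0.1 kcal/mol, which lies within the 0.5 kcal/mol that covers eight cases of ten; the phenyl member has the lower barrier at M06-2X/def2-TZVP and at ωB97M-V/def2-TZVP alike: the order holds.

How often such an estimate holds was counted on some computed cases of the class; for further cases it may hold less often.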